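Let us take this slowly and stand at the reactant end of the path, with the seven-membered ring whole and every bond as drawn. On the board we have `O=[N+]([O-])[C:9]1=[CH:4][CH2:7][S:6](=O)(=O)[CH2:3][CH:10]=[CH:5]1>>O=[N+]([O-])/[C:9]([CH:4]=[CH2:7])=[CH:5]/[CH:10]=[CH2:3].O=[S:6]=O`.

We walk round the ring of the left-hand structure. S6 carries two oxygens and is bonded to C7 and to C3, both methylene carbons. C7 is bonded to C4, C4 is double-bonded to C9, C9 bears the nitro group and has a single bond to C5, C5 is double-bonded to C10, and C10 is bonded to C3.

The step drawn here, read from left to right, is a cheletropic loss of sulfur dioxide from a 2,7-dihydrothiepine 1,1-dioxide to a hexa-1,3,5-triene whose middle double bond is cis along the chain.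

Now we compare the two sides of the arrow, atom by atom. Two bonds break, C7-S6 and C3-S6, and the sulfur stands alone with its two oxygens as sulfur dioxide, `O=S=O`. The six carbons make up the open chain `[CH2:3]=[CH:10]/[CH:5]=[C:9](\[CH:4]=[CH2:7])[N+](=O)[O-]`, with C7 and C3 as its two ends and the nitro group still on C9. In the drawing, C7-C4, C9-C5 and C10-C3 each rise to a double bond. C4-C9 and C5-C10 each drop to a single bond.

We want energies and bond orders along this path, so we fix our terms. Barriers are counted from the minimum at the reactant end of the path; unless something else is named they are given in electronic energy, in the gas phase, at B3LYP-D3(BJ)/def2-SVP. Throughout, the bond orders are of Wiberg's kind, in the IAO basis and the charges are IAO charges. The path runs in one stage.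

Where on the path does the transition state lie? The transition state lies at 49% of the stretch of the path in which the bonds change.

How far have the bond changes come at the transition state? Judged by how far the bond changes have come at the transition state, 65% on average (under 40% early, over 60% late), the transition state is late; the per cent of the stretch says where it lies on the way, which is another measure.

How high is the climb? It comes out as a barrier of 19.8 kcal/mol in electronic energy above the minimum at the reactant end of the path at B3LYP-D3(BJ)/def2-SVP in the gas phase. Beside it stands a barrier of 36.6 kcal/mol in electronic energy above the minimum at the reactant end of the path at ωB97M-V/def2-TZVP//B3LYP-D3(BJ)/def2-SVP in the gas phase.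

Let us put our fingers on S6 and on its two bonds to the methylene carbons, C7-S6 and C3-S6. At 49% of the stretch of the path in which the bonds change the electronic energy at B3LYP-D3(BJ)/def2-SVP in the gas phase is 19.8 kcal/mol above the minimum at the reactant end of the path, with C7-S6 at 2.43 Å (bond order 0.24), C3-S6 at 2.33 Å (0.29).

We stay with the same two bonds, and with S6, and move along the path. At 76% of that stretch the energy is 17.3 kcal/mol, with C7-S6 at 2.68 Å (bond order 0.09), C3-S6 at 2.61 Å (0.11).

The point at 76% of that stretch is not the path's end: its energy stands 8.5 kcal/mol above the minimum at the product end of the path. For the whole step we have a reaction energy in electronic energy between the minima at the two ends of the path at B3LYP-D3(BJ)/def2-SVP in the gas phase that comes to 8.8 kcal/mol. A basis as small as def2-SVP describes oxidised sulfur poorly. On the same geometries the more reliable ωB97M-V/def2-TZVP gives this step a reaction energy of +20.8 kcal/mol.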